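In `C/[CH:7]=[CH:2]\[CH:8]=[CH2:9].CN(C)C(=O)[C:6]#[CH:3]>>CN(C)C(=O)[C:6]1=[CH:3][C@H:7](C)[CH:2]=[CH:8][CH2:9]1`, a methyl group sits on C7 and a dimethylamide group sits on C6, while C9 is a methylene end and C3 carries one hydrogen. The left side holds two molecules. The diene `[CH2:9]=[CH:8]/[CH:2]=[CH:7]\C` is an open chain whose double bonds are C2-C7 and C9-C8, joined through C8-C2, which is drawn single. The alkyne `[CH:3]#[C:6]C(=O)N(C)C` has its triple bond between C6 and C3, and the carbonyl carbon of the amide is attached to C6.

The step drawn here, read from left to right, is a Diels-Alder reaction with an alkyne as the dienophile. Turning an acyl group about its bond to the alkyne carbon can give more than one saddle point, and only one of them is given here, so its barrier is not shown to be the lowest; a check of eight reactions of amide, aldehyde, trifluoromethyl ketone and diester alkynes (b3lyp-d3bj with def2-svp, up to five starts each) found two to four, the two lowest about the same in height on six, close on two.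

The right side is one molecule, `C[C@@H:7]1[CH:2]=[CH:8][CH2:9][C:6](C(=O)N(C)C)=[CH:3]1`, built on a six-membered carbon ring. New on this side are two single bonds, C9-C6 and C7-C3, which tie the ends of the diene to the two alkyne carbons. C6-C3, the triple bond of the left side, drops to a double bond. C2-C7 drops to a single bond, C9-C8 drops to a single bond, and C8-C2 rises to a double bond. C9 stands in the ring as a methylene group between the two double bonds. C7 is a stereocentre in the product: it bears a hydrogen, the methyl group, C2 and C3, and the drawing fixes one configuration there.

The two levels differ in how the energy is computed, not in the structures: the geometries are those of B3LYP-D3(BJ)/def2-SVP; all energies are electronic energies in the gas phase; reaction energies are differences between the separate, relaxed molecules of the two sides. This step's reaction energy is -57.1 kcal/mol at B3LYP/def2-SVP and -65.4 kcal/mol at B3LYP-D3(BJ)/def2-SVP, a shift of -8.3 kcal/mol. Over 393 counted steps of this class, the same change of level shifts the reaction energy by -9.3 kcal/mol in the median, by -11.8 kcal/mol to -7.0 kcal/mol in eight of ten; among those counted, this step lies inside that span. For a further step in this class, take 9.3 kcal/mol off its reaction energy at B3LYP/def2-SVP to estimate the one at B3LYP-D3(BJ)/def2-SVP, give or take 2.5 kcal/mol (how far that span reaches from its median); the margin tells how well the one level can stand in for the other in this class, not how accurate either is. Applied to this step, the rule turns -57.1 kcal/mol into -66.4 kcal/mol (less 9.3 kcal/mol), where B3LYP-D3(BJ)/def2-SVP gives -65.4 kcal/mol, a gap of 1.0 kcal/mol, inside the margin; without the median shift the two values lie 8.3 kcal/mol apart.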